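Look at the reacting atoms in `O=[C:3]=[CH:9]F.CC(C)(C)C[CH:8]=[O:5]>>CC(C)(C)C[C@@H:8]1[C@H:9](F)[C:3](=O)[O:5]1` and at what sits on them. On the left stand two molecules. One is a ketene: C3 carries a doubly bonded oxygen and a double bond to C9, and C9 carries a fluorine and a hydrogen. The other is an aldehyde: C8 carries a hydrogen and a double bond to O5, and next to C8 stands a methylene group that carries a carbon with three methyl groups. The step drawn here, read from left to right, is a [2+2] cycloaddition of a ketene with a carbonyl compound to a beta-lactone. What is new on the product side? Two bonds form: C9-C8 joins the fluorine-bearing carbon of the ketene to the former aldehyde carbon, and C3-O5 joins the central carbon of the ketene to the former aldehyde oxygen. C9-C3 drops to a single bond, and C8-O5 drops to a single bond. What does the product look like? It has a ring of four atoms. Where do the groups stand now? C3 is the carbonyl carbon of the ring, C9 bears the fluorine and a hydrogen, C8 bears a hydrogen and the methylene group, and O5 is the ring oxygen. You can also read off the drawing that C8 and C9 are stereocentres in the product. Only the level of the energy changes: the geometries are those of B3LYP-D3(BJ)/def2-SVP; all energies are electronic energies in the gas phase; reaction energies are differences between the separate, relaxed molecules of the two sides. This step's reaction energy reads -40.1 kcal/mol at B3LYP/def2-SVP and -44.3 kcal/mol at B3LYP-D3(BJ)/def2-SVP; that is a shift of -4.2 kcal/mol. In this class, with 383 steps counted, the shift has a median of -5.6 kcal/mol, eight of ten from -7.2 kcal/mol to -4.3 kcal/mol; this step, one of those counted, lies over that span. Given a further step of the class, the estimate of the reaction energy at B3LYP-D3(BJ)/def2-SVP is the value at B3LYP/def2-SVP less 5.6 kcal/mol, give or take 1.6 kcal/mol (how far the span above reaches from its median); what the margin covers is the shift's spread among the counted steps, not the error of either level. This step by the rule: -40.1 kcal/mol less 5.6 kcal/mol comes to -45.7 kcal/mol, where B3LYP-D3(BJ)/def2-SVP gives -44.3 kcal/mol, 1.4 kcal/mol away, inside the margin; since the margin is the span's longer side, a step beyond the end nearer the median can still lie inside it.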